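Which bonds change in the step `COc1cccc([C:6](=[CH2:8])[CH2:3][O:4][C:7](OC)=[S:2])c1>>COc1cccc([C:6]([CH2:8][S:2][C:7](OC)=[O:4])=[CH2:3])c1`, and what barrier does the calculation give for it?

C6, the central carbon of the allylic unit, carries a phenyl ring with a methoxy group meta to the point of attachment. C6 is doubly bonded to the terminal methylene carbon C8 and singly bonded to the methylene carbon C3. C3 bears O4, and O4 links it to C7, the thiocarbonyl carbon. C7 carries a methoxy group beside its double bond to the sulfur S2, which stands at the end of the chain S2, C7, O4, C3, C6, C8.

As drawn, from left to right, this step is a concerted [3,3] rearrangement of an O-allylic thiono compound to the S-allylic thiolo compound.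

The sulfur S2 reaches across to the far end of the allylic unit: S2-C8 forms, and O4-C3 breaks. In the same step, C6-C8 drops to a single bond and C3-C6 rises to a double bond. At the other end of the chain, S2-C7 drops to a single bond and C7-O4 rises to a double bond. In the product `[CH2:3]=[C:6]([CH2:8][S:2][C:7](=[O:4])OC)c1cccc(OC)c1`, C8 is a methylene carbon that bears the sulfur, C3 is the new terminal methylene carbon, and C7 is a carbonyl carbon bonded to S2, to O4 and to the methoxy oxygen.

Gas phase, electronic energies, barriers from the reactant at its lowest located minimum; the geometries come from B3LYP-D3(BJ)/def2-SVP. The transition state computed for this step is a chair. From B3LYP-D3(BJ)/def2-SVP to ωB97M-V/def2-TZVP this step's barrier goes from 26.2 kcal/mol to 31.2 kcal/mol: by +5.0 kcal/mol. Of its class 201 steps are computed alike: for them that move has a median of +5.1 kcal/mol, and eight of ten lie between +4.1 kcal/mol and +5.8 kcal/mol: this step lies inside that span. For a next step computed alike expect the barrier at ωB97M-V/def2-TZVP within 1.0 kcal/mol of its barrier at B3LYP-D3(BJ)/def2-SVP plus the class's median: in the class itself that held for eight of ten or more of the steps. Taken as it is, this step's barrier at B3LYP-D3(BJ)/def2-SVP misses the one at ωB97M-V/def2-TZVP by 5.0 kcal/mol; adding the median gives 31.3 kcal/mol and leaves 0.1 kcal/mol: within the allowance. This step is one of the 201 steps counted.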